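A: Begin with what the forecaster could see. It had the two drawn structures, the list of bonds that change, the level and the medium. It had no number from any calculation. The reactant is `N#Cc1cccc([C@@H:4]2[CH:9]=[CH:5][CH:7]=[CH:1]2)c1`, the product `N#Cc1cccc([C:4]2=[CH:9][CH:5]=[CH:7][CH2:1]2)c1`.

B: Read the drawing for me.

A: A five-membered carbon ring with two double bonds. C4 is the saturated ring carbon. It bears H4 and the aryl group, and the aryl group has a cyano group in the meta position. H4-C4 breaks and H4-C1 forms, and C1 is the ring neighbour of C4. In the ring, C4-C9 rises to a double bond and C9-C5 drops to a single bond. C5-C7 rises to a double bond and C7-C1 drops to a single bond. In the product the aryl group stands on a double-bond carbon.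

B: What did the forecaster make of that change of place?

A: The forecaster reasoned that the aryl group is cut off from the diene in the reactant and conjugated with it in the product. It expected the product to be the more stable side. From that the forecaster concluded that the transition state would lie toward the reactant side, an early one.

B: And the two partial bonds to H4?

A: The forecaster pictured a symmetric shift with two equal partial bonds as its reference. It expected the early position to leave the breaking bond somewhat shorter than that reference and the forming bond somewhat longer.

B: The barrier?

A: The forecaster thought that the aryl group on C4 would stabilise radical-like character developing at that carbon. It expected this, along with the favourable energy balance, to put the barrier a little below the norm for ring hydrogen shifts. The forecaster judged that the remote cyano group would matter little.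

B: Then to the saddle point. Where does H4 stand with respect to C1?

A: The optimised structure has H4-C1 measuring 1.34 Å at the transition state, against H4-C1 measuring 1.11 Å at the product end of the path. The blind forecast of 1.46 Å for H4-C1 at the transition state was 0.12 Å too long, which counts as a hit.

B: And on the side it is leaving?

A: There the calculation finds H4-C4 measuring 1.29 Å, and the starting value is H4-C4 measuring 1.11 Å at the reactant end of the path. For this distance, the blind forecast of 1.38 Å for H4-C4 at the transition state was 0.09 Å too long, which counts as a hit.

B: Lengths are one gauge. How far have the bonds themselves changed?

A: A convention to settle beforehand: by bond order is meant the Wiberg bond order in the IAO basis, by charge the IAO charge, at B3LYP-D3(BJ)/def2-SVP. With that in hand, H4-C1 stands at 44% of its change in bond order at the transition state, and H4-C4 stands at 49% of its change in bond order. On average the two forming and breaking bonds stand at 47% of their change in bond order.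

B: Do the ring bonds take part at that point?

A: The computed values are C4-C9 with a bond order of 1.29, C9-C5 with a bond order of 1.50 and C5-C7 with a bond order of 1.41. The remaining ring bond on the list appears as C7-C1 with a bond order of 1.41. As for the course of the path, along the path the bonds change in one stage, and the saddle point carries a synchronicity of 0.94 at the transition state.

B: What does that say about its place between the two ends?

A: The blind forecast that the transition state would be early does not hold: this is a central transition state.

B: Is it a proper saddle point?

A: The frequencies show a single imaginary frequency of 1181i cm-1.

B: Now the energies. What is the convention?

A: For all of them, what follows is electronic energy at B3LYP-D3(BJ)/def2-TZVP on geometries from B3LYP-D3(BJ)/def2-SVP in the gas phase wherever nothing else is named, with each barrier counted from the reactant at its lowest located minimum. Between the two sides the calculation gives a reaction energy in electronic energy between the separate, relaxed molecules of the two sides at B3LYP-D3(BJ)/def2-TZVP//B3LYP-D3(BJ)/def2-SVP in the gas phase that comes to -6.8 kcal/mol.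

B: And the height of the climb?

A: The shift of H4 has a barrier in electronic energy above the reactant at its lowest located minimum at B3LYP-D3(BJ)/def2-TZVP//B3LYP-D3(BJ)/def2-SVP in the gas phase that comes to 24.8 kcal/mol. On that height, the blind forecast of 23.0 kcal/mol for the barrier in electronic energy above the reactant at its lowest located minimum at B3LYP-D3(BJ)/def2-TZVP//B3LYP-D3(BJ)/def2-SVP in the gas phase was 1.8 kcal/mol too low, which counts as a hit.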